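Question: in the step `C(=O)(N[C@@H](C(C)C)C(=O)OCc1ccccc1)Cn1c(=O)[c:2](ccc1)[O-:3].[CH2:6](C=C)[Br:1]>>C([C@H](C(C)C)NC(Cn1ccc[c:2](c1=O)[O:3][CH2:6]C=C)=O)(=O)OCc1ccccc1.[Br-:1]`, what number is "the barrier", and how much does it depend on the manner of quoting it?

O3-C6 forms and C6-Br1 breaks. C6 is the methylene carbon of the allyl bromide, O3 is the negatively charged oxygen on C2 of the substrate, and Br1 appears on the product side as bromide. As drawn, the step is a halide displacement at carbon by an aryloxide. The six-membered ring, the amide and the benzyl ester stand unchanged on both sides of the arrow as drawn. The formal negative charge sits on O3 in the reactants and on Br1 in the products, and the two sides carry the same total charge.

One saddle point lies between these two sides, and several numbers can be quoted for it. Which kind of energy does a given number belong to? From which zero is it counted? How far apart do the numbers lie?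

Energies and geometries stem from a neural network potential named OrbMol v2. For this step, gas-phase electronic energy is meant, measured from the separated molecules, except where stated. The bare electronic energy comes first: the saddle point carries a 2.3 kcal/mol barrier, in electronic energy, above the separated molecules. The barrier rests on a single initial conformer.

The next kind to place is free energy. The treatment of low modes after Grimme gives each vibration an entropy between that of a harmonic oscillator and that of a free rotor, closer to the rotor the softer the vibration is, while zero-point energy and enthalpy stay harmonic. For this saddle point, free energy (low modes after Grimme, 298 K, 1 atm) instead of electronic energy lifts the barrier measured from the separate molecules by 13.8 kcal/mol. The saddle point then carries a 16.1 kcal/mol barrier, in free energy, above the isolated molecules.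

The other question is the zero. With two partners, the count can begin at the isolated molecules or at the pair they form. Here the electronic barrier is 10.8 kcal/mol higher from the two partners' complex than from the isolated molecules. The same saddle point carries a 13.1 kcal/mol barrier, in electronic energy, above the complex of the two partners. The remaining figure for this saddle point is a 14.1 kcal/mol barrier, in free energy, above the two partners' complex. The potential was trained to match ωB97M-V with def2-TZVPD.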